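Student: Which bonds change in `CC[C@@:4]1([Se@:7](C)=[O:6])CCCC[CH2:1]1>>CC[C:4]1=[CH:1]CCCC1.C[Se:7][OH:6]`, and what sits at the reacting atoms?

Tutor: H1-O6 has to form, while H1-C1 and C4-Se7 have to break. As drawn, from left to right, this step is a selenoxide syn elimination. The reactant is a saturated six-membered carbon ring in which C1 and C4 are neighbours. C4 bears an ethyl group and the selenium atom Se7 beside its two ring bonds, and it holds no hydrogen. C1 is a ring methylene, with H1 as one of its two hydrogens. Se7 carries a methyl group and O6, which is drawn with a double bond to selenium. Se7 is drawn with a defined configuration. H1 passes from C1 to O6. Se7 leaves C4, taking its methyl group and O6 with it, and C1-C4 rises to a double bond. One product is the ring alkene. The other is a small molecule in which Se7 holds the methyl group and a single bond to O6, and O6 carries the former H1. One level serves throughout, B3LYP-D3(BJ)/def2-SVP, and the energies are electronic; the geometries are those optimised in the gas phase, and a solvent model enters by single-point energies on them; a barrier is counted from the reactant at its lowest located minimum. From the gas phase to a conductor-like polarizable continuum model of toluene this step's barrier goes from 18.3 kcal/mol to 19.8 kcal/mol; that makes a shift of +1.5 kcal/mol. With 134 steps of this class counted, the shift of the barrier has +1.1 kcal/mol as its median and +0.4 kcal/mol to +1.5 kcal/mol as the span of eight in ten; this step belongs to those counted and lies at the upper edge of that span. Where a further step of this class comes in, to get the barrier in the conductor-like model of toluene, add 1.1 kcal/mol to the one in the gas phase, the margin being 0.7 kcal/mol, the span's greatest distance from the median; no error of a continuum model is in that margin, only the spread of the shift; with 0.7 kcal/mol of margin on 1.1 kcal/mol, eight cases of ten share the sign of the shift, while its size runs from +0.4 kcal/mol to +1.5 kcal/mol. With this step's own numbers the rule reads 18.3 kcal/mol plus 1.1 kcal/mol, or 19.4 kcal/mol; the calculation in the conductor-like model of toluene gives 19.8 kcal/mol, so that 0.4 kcal/mol lies between the two, inside the margin; with nothing added the gap would be 1.5 kcal/mol. B3LYP-D3(BJ)/def2-SVP puts this step's gas-phase barrier too low: on the same geometries ωB97M-V/def2-TZVP gives 27.5 kcal/mol.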